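`C[C:1]1(C)[CH:7]=[CH:6][C:9](C2CC2)=[CH:4][S:5]1`

Two methyl groups sit on C1, the ring carbon bonded to sulfur, and a cyclopropyl group sits on C9, as you can read from `C[C:1]1(C)[CH:7]=[CH:6][C:9](C2CC2)=[CH:4][S:5]1>>C[C:1](C)=[CH:7]/[CH:6]=[C:9](/C1CC1)[CH:4]=[S:5]`. The step drawn here, read from left to right, is a six-electron ring opening of a 2H-thiopyran, in which the bond from sulfur to the saturated ring carbon breaks, to an open-chain thiocarbonyl compound with a cis middle double bond.

What is the reactant? It is a six-membered ring of five carbons and one sulfur: C1, C7, C6, C9, C4 and S5 in turn. Its two carbon-carbon double bonds are C7-C6 and C9-C4, and S5 has a single bond to each of its neighbours, C1 and C4. C4, C6 and C7 each carry one hydrogen. Which bond breaks? S5-C1 breaks, and that opens the ring. What becomes of the others? C7-C6 drops to a single bond, and C9-C4 drops to a single bond. S5-C4 rises to a double bond, C1-C7 rises to a double bond, and C6-C9 rises to a double bond. What is new in the open chain? S5 is now a terminal atom with C4 as its one bonding partner, and C1 is the far end of the chain, bearing its two methyl groups.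

Measured from the reactant at its lowest located minimum, the two barriers share one level, B3LYP-D3(BJ)/def2-SVP in the gas phase, which also gave geometries and harmonic frequencies; in this class one molecule passes through the saddle point. To the electronic barrier is added the change in zero-point energy, the energy that a molecule's vibrations keep even at absolute zero. This step has an electronic barrier of 24.4 kcal/mol; with zero-point energy it stands at 22.9 kcal/mol: a correction of -1.5 kcal/mol. Counted over 53 of the class's steps, the correction has a median of -1.4 kcal/mol; the middle four fifths reach from -1.5 kcal/mol to -1.2 kcal/mol; the step told here lies at the lower end of that range. For a further step of the class: its electronic barrier less 1.4 kcal/mol, margin 0.2 kcal/mol: enough in at least four of five counted steps. On this step the rule predicts 23.0 kcal/mol, the calculation finds 22.9 kcal/mol, 0.1 kcal/mol away, inside the margin. B3LYP-D3(BJ)/def2-SVP puts this step's electronic barrier too low: on the same geometries ωB97M-V/def2-TZVP gives 32.9 kcal/mol.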